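What barrier, what lengths of the forming bonds and what kind of transition state belong to the step `CC(C)(C)[N:4]=[N+:5]=[N-:3].FC(F)C[C:8]#[CH:7]>>CC(C)(C)[n:4]1[n:5][n:3][c:8](CC(F)F)[cH:7]1`?

The forecaster could see the structures, the bonds that change, the level, the medium and what was asked, and it could see no number of the calculation. Partner A is `CC(C)(C)[N:4]=[N+:5]=[N-:3]`, which bears N3, N4 and N5, and partner B is `[CH:7]#[C:8]CC(F)F`, which bears C7 and C8. In partner A, N4 carries the tert-butyl group, and N5 stands between N4 and the terminal nitrogen N3. In partner B, the triple bond joins C7, which bears a hydrogen, to C8, which bears a methylene group, and that methylene carries the difluoromethyl end. N4-C7 and N3-C8 are the two bonds that form, and they close a ring of five atoms: N4, N5, N3, C8 and C7. As drawn, from left to right, this step is a 1,3-dipolar cycloaddition of an azide to an alkyne.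

On the height of the barrier, the forecaster judged both partners to be unactivated. It reasoned that the methylene would insulate the alkyne from the difluoromethyl end, so the chain should barely change the frontier orbitals. It expected the orbital gap to be large, and it expected a high barrier to go with that gap. Counting from the weakly bound complex of the two partners should add a small amount.

For the look of the transition state, the forecaster reasoned that the pi electrons would have to reorganise and that both partners would have to bend out of linearity. From this it concluded that the transition state should be central.

The forecaster expected N3-C8 to be the shorter of the two new bonds, since it mistakenly took the terminal nitrogen to carry the larger coefficient of the dipole's highest occupied orbital; in an azide that coefficient is on the substituted nitrogen, here N4. The forecaster thought that the tert-butyl group on N4 would keep that nitrogen further from C7.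

In the calculation, the path has a single stage. For the energies that come now, the setting, unless another is named: electronic energy, ωB97M-V/def2-TZVP//B3LYP-D3(BJ)/def2-SVP, the gas phase, with a barrier measured from the complex of the two partners. A first figure is a 13.5 kcal/mol barrier at B3LYP-D3(BJ)/def2-SVP in the gas phase, in electronic energy, above the separated molecules. The figure that answers the question is a 23.3 kcal/mol barrier at ωB97M-V/def2-TZVP//B3LYP-D3(BJ)/def2-SVP in the gas phase, in electronic energy, above the complex of the two partners. The blind forecast of 27.5 kcal/mol for the barrier in electronic energy above the complex of the two partners at ωB97M-V/def2-TZVP//B3LYP-D3(BJ)/def2-SVP in the gas phase was 4.2 kcal/mol too high. The other end of the path is the product `CC(C)(C)n1cc(CC(F)F)nn1`, with a -72.2 kcal/mol reaction energy at ωB97M-V/def2-TZVP//B3LYP-D3(BJ)/def2-SVP in the gas phase, in electronic energy, between the minima at the two ends of the path.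

What do the two partners pay to reach the saddle point? The electronic distortion energy of partner B at B3LYP-D3(BJ)/def2-SVP in the gas phase, 8.6 kcal/mol, is smaller than that of partner A, 18.9 kcal/mol. Beside these two costs comes an electronic interaction energy of -13.9 kcal/mol between the two distorted partners at the transition state at B3LYP-D3(BJ)/def2-SVP in the gas phase. For the frontier orbitals, the gap from the HOMO of partner A to the LUMO of partner B at B3LYP-D3(BJ)/def2-SVP, 7.6 eV, is larger than the gap from the HOMO of partner B to the LUMO of partner A at B3LYP-D3(BJ)/def2-SVP, 7.1 eV.

Now the geometry of the new bonds. The optimised structure has N4-C7 at 2.18 Å at the transition state. The forecast of 2.30 Å for N4-C7 was 0.12 Å too long, which counts as a hit. The other new bond stands at N3-C8 at 2.19 Å. The forecast of 2.20 Å for N3-C8 was 0.01 Å too long, which counts as a hit. The finished ring has N4-C7 at 1.36 Å at the product end of the path and N3-C8 at 1.36 Å.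

How far have the bonds come at the saddle point? Bond orders are Wiberg bond orders in the IAO basis and charges are IAO charges, at B3LYP-D3(BJ)/def2-SVP. The two new bonds show a bond order of 0.29 for N4-C7 at the transition state and a bond order of 0.30 for N3-C8. Inside the partners stand a bond order of 1.48 for N4-N5, a bond order of 2.09 for N5-N3 and a bond order of 2.54 for C7-C8. On the nitrogen that carries the tert-butyl group, the start of the path has N4 with a charge of -0.30 e at the reactant end of the path, and the saddle point has N4 with a charge of -0.20 e at the transition state. The terminal nitrogen shows N3 with a charge of -0.23 e at the reactant end of the path, and then N3 with a charge of -0.20 e at the transition state. The two molecules as wholes carry a net charge of 0.01 e on partner A at the transition state and a net charge of -0.01 e on partner B at the transition state.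

Progress along the bond orders gives the last answer. N4-C7 has made 22% of its change in bond order at the transition state, and N3-C8 has made 22% of its change in bond order. On average the two forming bonds stand at 22% of their change in bond order. At the transition state, N4-C7 and N3-C8 are about equally far along. The blind forecast that the transition state would be central does not hold: the saddle point is early.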